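`COC(=O)O[C:9]1=[CH:6][C@H:1](c2ccccc2)[N:5]=[N:3][CH2:4]1>>COC(=O)O[C:9](/[CH:6]=[CH:1]/c1ccccc1)=[CH2:4].[N:5]#[N:3]`

`N#CC[C:9]1=[CH:6][C@@H:1](c2ccccc2)[N:5]=[N:3][CH2:4]1>>N#CC[C:9](/[CH:6]=[CH:1]/c1ccccc1)=[CH2:4].[N:5]#[N:3]`

The two reactions shown share their class: either one, taken from left to right as drawn, is a retro-Diels-Alder loss of dinitrogen from a 3,6-dihydropyridazine to a diene.

The methoxycarbonyloxy member and the cyanomethyl member share the same six-membered ring on the left-hand side: C9, C6, C1, N5, N3 and C4 in sequence, closed by the bond from C4 to C9, with a double bond between C9 and C6, another between N5 and N3, and a phenyl group on C1. On the right-hand side of each reaction stand two molecules, an open-chain diene and dinitrogen. The bond changes are the same in both reactions. C1-N5 and C4-N3 break, and the ring is gone. N3-N5 is a triple bond on the right-hand side. C1-C6 rises to a double bond, drawn with the phenyl group and C9 on opposite sides. C9-C4 rises to a double bond, with C4 as a methylene end. C6-C9 drops to a single bond. The one group that differs stands on C9: a methoxycarbonyloxy group, bound through an oxygen atom, in the methoxycarbonyloxy member, and a cyanomethyl group, bound through its methylene carbon, in the cyanomethyl member. On the left-hand side, C9 is an atom of both C9-C4 and C6-C9, and it is directly bonded to C4, whose bond to N3 breaks. On the right-hand side, the group stands on the same C9, an inner carbon of the diene, between C4 and C6.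

Neither the kind of energy nor the medium changes: each number is an electronic reaction energy in the gas phase; a reaction energy is, for both members, the difference between the separate, relaxed molecules of the two sides, left-hand side subtracted from right-hand side; reactants and products keep the structures optimised at B3LYP-D3(BJ)/def2-SVP, at whichever level their energy is computed; reaction energies are ranked with their signs, the more negative being the lower, and not ranked at 1.0 kcal/mol or less apart.

For the reaction energy at M06-2X/def2-TZVP the calculation returns -41.2 kcal/mol for the methoxycarbonyloxy member and -42.4 kcal/mol for the cyanomethyl member; the two differ by 1.2 kcal/mol, with the cyanomethyl member the lower.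

The methoxycarbonyloxy member's reaction energy at ωB97M-V/def2-TZVP amounts to -38.9 kcal/mol, the cyanomethyl member's to -40.3 kcal/mol; the difference comes to 1.4 kcal/mol, and the lower value belongs to the cyanomethyl member.

On paper, the cyanomethyl member's reaction forwards and the methoxycarbonyloxy member's backwards add up to an exchange, whose energy is the cyanomethyl member's reaction energy less the methoxycarbonyloxy member's.

On going from M06-2X/def2-TZVP to ωB97M-V/def2-TZVP the reaction energy of the methoxycarbonyloxy member shifts by +2.3 kcal/mol, the one of the cyanomethyl member by +2.1 kcal/mol; the difference was -1.2 kcal/mol and becomes -1.4 kcal/mol: a change of 0.2 kcal/mol.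

Within the class (315 counted pairs from 253 reactions), the median shift of a reaction energy is 1.2 kcal/mol in size, the median change of a difference 0.3 kcal/mol; eight in ten differences change by 0.6 kcal/mol or less; a lower member is named at M06-2X/def2-TZVP in 227 pairs; at ωB97M-V/def2-TZVP that member stays lower in 211, gives way in none, and the call is too close in 16; that count includes this pair.

In the case of one more pair from this class, the difference at M06-2X/def2-TZVP is kept as the estimate at ωB97M-V/def2-TZVP, with 0.6 kcal/mol either way covering eight cases out of ten; the ranking is kept in 211 of 227 ranked pairs; the 0.3 kcal/mol of a difference compares with 1.2 kcal/mol for a reaction energy on its own: at least double; agreement between the two settings is counted; the accuracy of either level is a separate matter.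

For this pair the rule is off by 0.2 kcal/mol, a miss within the 0.6 kcal/mol that covers eight pairs in ten; at M06-2X/def2-TZVP as at ωB97M-V/def2-TZVP, the lower reaction energy belongs to the cyanomethyl member.

How often such an estimate holds was counted on some computed cases of the class; for further cases it may hold less often.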